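`CN(C)[C:2]([O:7][CH2:5][CH:9]=[CH2:6])=[S:4]`

Two bonds are at issue on this board, S4-C6 and O7-C5, and the reaction we have drawn is `CN(C)[C:2]([O:7][CH2:5][CH:9]=[CH2:6])=[S:4]>>CN(C)[C:2](=[O:7])[S:4][CH2:6][CH:9]=[CH2:5]`. S4-C6 forms and O7-C5 breaks. As drawn, from left to right, this step is a concerted [3,3] rearrangement of an O-allylic thiono compound to the S-allylic thiolo compound. The drawing changes around them too: C2-O7 rises to a double bond, S4-C2 drops to a single bond, C5-C9 rises to a double bond, and C9-C6 drops to a single bond. The dimethylamino group stays on C2 on both sides. At the saddle point the reacting atoms form a ring of six atoms, a chair.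

How high is that saddle point? And when a colleague quotes "the barrier", which number is meant: what kind of energy, and counted from where?

We fix our terms here: unless something else is named, an energy here is an electronic energy at ωB97M-V/def2-TZVP on geometries from B3LYP-D3(BJ)/def2-SVP in the gas phase, and a barrier is counted from the reactant at its lowest located minimum. Our saddle point comes with a barrier of 33.4 kcal/mol in electronic energy above the reactant at its lowest located minimum at ωB97M-V/def2-TZVP//B3LYP-D3(BJ)/def2-SVP in the gas phase.

Now we go through the kinds of energy, one term at a time, starting from that bare electronic energy. Zero-point energy is the vibrational energy that a molecule keeps even at absolute zero. With that term included, we write a barrier of 32.0 kcal/mol in electronic energy with zero-point energy above the reactant at its lowest located minimum at ωB97M-V/def2-TZVP//B3LYP-D3(BJ)/def2-SVP in the gas phase. Going from electronic energy to electronic energy with zero-point energy at B3LYP-D3(BJ)/def2-SVP in the gas phase lowers the barrier, counted from the reactant at its lowest located minimum, by 1.4 kcal/mol. Enthalpy is next on the board, and there we find a barrier of 31.6 kcal/mol in enthalpy above the reactant at its lowest located minimum at ωB97M-V/def2-TZVP//B3LYP-D3(BJ)/def2-SVP in the gas phase. Going from electronic energy to enthalpy at B3LYP-D3(BJ)/def2-SVP in the gas phase lowers the barrier, counted from the reactant at its lowest located minimum, by 1.8 kcal/mol. Moving on to free energy, we have a barrier of 33.2 kcal/mol in free energy (harmonic, 1 atm) above the reactant at its lowest located minimum at ωB97M-V/def2-TZVP//B3LYP-D3(BJ)/def2-SVP in the gas phase. Going from electronic energy to free energy (harmonic, 1 atm) at B3LYP-D3(BJ)/def2-SVP in the gas phase moves the barrier, counted from the reactant at its lowest located minimum, by 0.2 kcal/mol, which counts as about the same. The treatment of low modes comes next, and with it we write a barrier of 32.8 kcal/mol in free energy (low modes after Grimme, 1 atm) above the reactant at its lowest located minimum at ωB97M-V/def2-TZVP//B3LYP-D3(BJ)/def2-SVP in the gas phase. Going from electronic energy to free energy (low modes after Grimme, 1 atm) at B3LYP-D3(BJ)/def2-SVP in the gas phase moves the barrier, counted from the reactant at its lowest located minimum, by 0.6 kcal/mol, which counts as about the same. Then the standard state: we put a barrier of 33.2 kcal/mol in free energy (harmonic, 1 M) above the reactant at its lowest located minimum at ωB97M-V/def2-TZVP//B3LYP-D3(BJ)/def2-SVP in the gas phase on the board, and beside it a barrier of 32.8 kcal/mol in free energy (low modes after Grimme, 1 M) above the reactant at its lowest located minimum at ωB97M-V/def2-TZVP//B3LYP-D3(BJ)/def2-SVP in the gas phase.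

One question remains: from where do we count? So far we have kept the zero of our convention. The path itself starts from the minimum at its reactant end, a starting point of its own. From there the calculation gives a barrier of 32.6 kcal/mol in electronic energy above the minimum at the reactant end of the path at ωB97M-V/def2-TZVP//B3LYP-D3(BJ)/def2-SVP in the gas phase.

Where does the step lead? The path ends with a reaction energy of -13.2 kcal/mol in electronic energy between the minima at the two ends of the path at ωB97M-V/def2-TZVP//B3LYP-D3(BJ)/def2-SVP in the gas phase. The same path shows a reaction energy of -12.1 kcal/mol in electronic energy between the minima at the two ends of the path at B3LYP-D3(BJ)/def2-SVP in the gas phase.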